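The reaction as drawn is `COC(=O)[N:5]=[N+:6]=[N-:4].N#CC[CH:7]=[CH2:1]>>COC(=O)[N:5]1[N:6]=[N:4][C@H:7](CC#N)[CH2:1]1`. On the azide side, N5 carries the ester group, with the carbonyl carbon of that group bonded to N5 and a methoxy group on the same carbon. N6 is the middle nitrogen and bears the formal positive charge, while N4 is the terminal nitrogen, bears the formal negative charge and has no group on it. On the alkene side, C1 is a bare methylene end, and C7 carries a methylene group that leads on to the cyano group.

Which bonds have to form? The drawing joins N5 to C1 and N4 to C7, so two bonds form and a five-membered ring closes, made of N5, N6, N4, C7 and C1. N5-N6 drops to a single bond, and C1-C7 drops to a single bond. The ester group stays on N5, and the chain with the cyano group stays on C7. The step drawn here, read from left to right, is a 1,3-dipolar cycloaddition of an azide to an alkene.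

Where do the structures behind the energies come from? The saddle point and the minima on both sides were optimised at B3LYP-D3(BJ)/def2-SVP, and at the saddle point the reacting atoms form a ring of five atoms. Every other level below is a single point on those geometries. The level is B3LYP-D3(BJ)/def2-SVP in the gas phase and the energies are given in electronic energy, unless something else is named; a barrier is counted from the separated molecules.

How far does the barrier differ when the level changes? With another basis set under the same functional name, from B3LYP-D3(BJ)/def2-SVP to B3LYP-D3(BJ)/6-31G(d)//B3LYP-D3(BJ)/def2-SVP the barrier, counted from the separated molecules, falls by 1.2 kcal/mol; both barriers are in electronic energy in the gas phase. With that basis set kept and another functional name in place, from B3LYP-D3(BJ)/def2-SVP to M06-2X/6-31G(d)//B3LYP-D3(BJ)/def2-SVP the barrier, counted from the separated molecules, rises by 4.3 kcal/mol; both barriers are in electronic energy in the gas phase. Two levels remain, and they share a basis set of their own. For the first of them, from B3LYP-D3(BJ)/def2-SVP to PBE0-D3(BJ)/def2-TZVP//B3LYP-D3(BJ)/def2-SVP the barrier, counted from the separated molecules, rises by 3.8 kcal/mol; both barriers are in electronic energy in the gas phase. For the second, from B3LYP-D3(BJ)/def2-SVP to ωB97X-D/def2-TZVP//B3LYP-D3(BJ)/def2-SVP the barrier, counted from the separated molecules, rises by 9.0 kcal/mol; both barriers are in electronic energy in the gas phase.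

What, then, is the barrier at each level? In the calculation, the barrier in electronic energy above the separated molecules in the gas phase, always with the saddle point and the minima on both sides as optimised at B3LYP-D3(BJ)/def2-SVP, comes to 13.0 kcal/mol at B3LYP-D3(BJ)/def2-SVP, 11.8 kcal/mol at B3LYP-D3(BJ)/6-31G(d), 17.3 kcal/mol at M06-2X/6-31G(d), 16.8 kcal/mol at PBE0-D3(BJ)/def2-TZVP and 22.0 kcal/mol at ωB97X-D/def2-TZVP.

What does the reaction energy come to at these levels? The calculation finds a reaction energy between the separate, relaxed molecules of the two sides, in electronic energy at B3LYP-D3(BJ)/def2-SVP in the gas phase that comes to -29.6 kcal/mol. Next come a reaction energy between the separate, relaxed molecules of the two sides, in electronic energy at B3LYP-D3(BJ)/6-31G(d)//B3LYP-D3(BJ)/def2-SVP in the gas phase that comes to -31.8 kcal/mol and a reaction energy between the separate, relaxed molecules of the two sides, in electronic energy at M06-2X/6-31G(d)//B3LYP-D3(BJ)/def2-SVP in the gas phase that comes to -36.2 kcal/mol. The series closes with a reaction energy between the separate, relaxed molecules of the two sides, in electronic energy at PBE0-D3(BJ)/def2-TZVP//B3LYP-D3(BJ)/def2-SVP in the gas phase that comes to -32.0 kcal/mol and a reaction energy between the separate, relaxed molecules of the two sides, in electronic energy at ωB97X-D/def2-TZVP//B3LYP-D3(BJ)/def2-SVP in the gas phase that comes to -28.9 kcal/mol.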